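The groups on and next to the reacting atoms can be read straight from the reaction as drawn: `CN(C)C(=O)[C@]1(C)C[C@H:8]2[C:6](=O)[O:2][C@@H:1]1[CH:7]=[CH:3]2>>O=[C:6]=[O:2].CN(C)C(=O)[C@]1(C)C[CH:8]=[CH:3][CH:7]=[CH:1]1`. In the reactant, C1 carries one hydrogen, the ring oxygen O2 and the alkene carbon C7, and its fourth neighbour is a quaternary ring carbon that bears a methyl group and a dimethylamide group. C8 carries one hydrogen, the carbonyl carbon C6 and the alkene carbon C3, and its fourth neighbour is a ring methylene group. As drawn, from left to right, this step is a retro-Diels-Alder loss of carbon dioxide from the bicyclic adduct of a 2-pyrone and an alkene.

How is the frame of the adduct built? C1 and C8 are its two bridgeheads, and three links of two atoms each span them. One link is the lactone unit, in which C6 carries the carbonyl oxygen and is singly bonded to O2. Another is the alkene, C7 and C3, each with one hydrogen. The third is the quaternary carbon and the methylene group. Any two of these three links close a six-membered ring.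

Which bonds break? Two bonds break, C8-C6 and C1-O2. These are the two bonds that tie the lactone unit to the bridgeheads. C6 and O2 stay bonded to each other and leave as `O=[C:6]=[O:2]`, with C6 keeping its carbonyl oxygen. No bond forms between atoms that were unbonded in the reactant.

What happens to the bonds that stay? O2-C6 rises to a double bond. C8-C3 rises to a double bond, and C7-C1 rises to a double bond. C3-C7 drops to a single bond.

What is left behind? The remaining ring is `CN(C)C(=O)[C@@]1(C)[CH:1]=[CH:7][CH:3]=[CH:8]C1`, a cyclohexadiene whose two double bonds, C8-C3 and C7-C1, are joined through C3-C7. C1, C7, C3 and C8 each carry one hydrogen in this product, as they did in the reactant. The quaternary carbon keeps its methyl and dimethylamide groups and stands next to C1, and the methylene group stands next to C8.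

Where on the path from the adduct to these two products does the saddle point lie?

Counted from the minimum at the reactant end of the path, the energies are electronic, at B3LYP-D3(BJ)/def2-SVP in the gas phase; how far a bond has come is measured by the share made of its change in Wiberg bond order from end to end of the path. This step's barrier is 31.6 kcal/mol and its reaction energy -8.7 kcal/mol. The saddle point has C8-C6 at 1.78 Å (bond order 0.59) and C1-O2 at 2.20 Å (bond order 0.26).

There the two breaking bonds have come 54% of their way on the mean; in its class, 246 steps computed alike, the median is 54% and eight of ten lie between 53% and 55%: this step lies at that median. Cut in two at their median reaction energy, -9.5 kcal/mol, these steps stand so: the more downhill half has its saddle points at a median of 54%, the other half at 54%: within a point of each other: in this class the two halves do not part; this step is of the less downhill half. Beside two other classes computed alike, from the most downhill on, each with its median reaction energy and the median of how far the bonds have come at its saddle points: a 1,3-dipolar cycloaddition of an azomethine imine to an alkyne, 58 steps: -58.4 kcal/mol, 24%; this step's class, 246 steps: -9.5 kcal/mol, 54%; a [2+2] cycloreversion of a 4-alkylidene beta-lactone to two ketenes, 54 steps: +24.5 kcal/mol, 57%. In 0 of every 100 steps of this step's class the bond that stands in C8-C6's place is further along at the saddle point than the one in C1-O2's, in 100 the other way round; in 0 the two are level or no call can be made; in this step C1-O2 is the further along. Eight of ten or more of the steps of this step's class keep within one point of its median; allow for as much on a next step of the class. This step's barrier is better taken from ωB97M-V/def2-TZVP, which on the same geometries gives 39.1 kcal/mol.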